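How high is the barrier of the step below, what does its transition state look like, and how near does a blind forecast come to both? The forecaster could see the structures and the bonds that change, and it could see no number of the calculation.

The drawn reaction is `COC[NH2+:6][BH3-:9].C[C:1](C(F)(F)F)=[O:5]>>COC[NH:6][BH2:9].C[C@@H:1](C(F)(F)F)[OH:5]`. As drawn, from left to right, this step is a transfer of two hydrogens from an amine borane to a carbonyl group. Partner A is `[BH3-:9][NH2+:6]COC`, which bears H6, H9, N6 and B9, and partner B is `C[C:1](=[O:5])C(F)(F)F`, which bears C1 and O5. In partner A, N6 is bonded to B9 and carries the methoxymethyl group, and the two atoms bear a formal plus and a formal minus as drawn. In partner B, C1 carries a methyl group and a trifluoromethyl group and is double-bonded to O5. The bonds H6-O5 and H9-C1 form, and the bonds H6-N6 and B9-H9 break. C1-O5 drops to a single bond.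

The forecaster pictured H9 going to C1 and H6 going to O5 in one concerted movement through a cyclic arrangement. It reasoned that the reduction of the ketone to an alcohol should be strongly exothermic. The forecaster argued that the barrier should be modest because the charges developing at C1 and O5 would be neutralized together. It reasoned that the trifluoromethyl group should make C1 a better hydride acceptor than a methyl ketone would offer, and that this should ease the hydride delivery. The forecaster thought that the methoxymethyl group should make H6 more acidic, and that this should assist the proton's transfer. The forecaster concluded that the barrier above the separated molecules should be that of a concerted hydrogen-pair transfer onto an activated carbonyl. The forecaster judged that the hydride should be the more advanced of the two moving atoms, and it inferred the forming H9-C1 distance from that picture. It reasoned that the proton should trail, with H6 staying closer to nitrogen and the H6-N6 bond stretched only modestly. The forecaster concluded that a strongly downhill step with the proton so little moved should have an early transition state.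

The energies come first. The level is ωB97M-V/def2-TZVP//B3LYP-D3(BJ)/def2-SVP in the gas phase and the energies are given in electronic energy, unless something else is named; a barrier is counted from the separated molecules. For the whole step the calculation gives a reaction energy of -28.2 kcal/mol in electronic energy between the separate, relaxed molecules of the two sides at ωB97M-V/def2-TZVP//B3LYP-D3(BJ)/def2-SVP in the gas phase. How high is the pass on the way there? The computed path has a barrier of 10.4 kcal/mol in electronic energy above the complex of the two partners at ωB97M-V/def2-TZVP//B3LYP-D3(BJ)/def2-SVP in the gas phase. The same saddle point carries a barrier of 1.1 kcal/mol in electronic energy above the separated molecules at ωB97M-V/def2-TZVP//B3LYP-D3(BJ)/def2-SVP in the gas phase. The blind forecast of 15.0 kcal/mol for the barrier in electronic energy above the separated molecules at ωB97M-V/def2-TZVP//B3LYP-D3(BJ)/def2-SVP in the gas phase was 13.9 kcal/mol too high.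

Next comes the geometry of the saddle point, starting at the carbon that receives H9. The path shows H9-C1 measuring 1.11 Å at the product end of the path and H9-C1 measuring 1.40 Å at the transition state. Regarding this carbon side, the forecast of 1.40 Å for H9-C1 was exactly right, which counts as a hit. On the nitrogen, the optimised structures have H6-N6 measuring 1.02 Å at the reactant end of the path and H6-N6 measuring 1.10 Å at the transition state. The forecast of 1.15 Å for H6-N6 was 0.05 Å too long, which counts as a hit. The boron end of the hydride's path has B9-H9 measuring 1.23 Å at the reactant end of the path and B9-H9 measuring 1.36 Å at the transition state. The oxygen end of the proton's path has H6-O5 measuring 1.45 Å and H6-O5 measuring 0.97 Å at the product end of the path.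

How does charge move between the partners? The bond orders are of Wiberg's kind, in the IAO basis and the charges are IAO charges, at B3LYP-D3(BJ)/def2-SVP. The separate molecules offer the HOMO of partner A at -7.4 eV at B3LYP-D3(BJ)/def2-SVP and the LUMO of partner B at -1.7 eV at B3LYP-D3(BJ)/def2-SVP. The gap from the HOMO of partner A to the LUMO of partner B at B3LYP-D3(BJ)/def2-SVP, 5.8 eV, is smaller than the gap from the HOMO of partner B to the LUMO of partner A at B3LYP-D3(BJ)/def2-SVP, 8.3 eV. Along the path, partner A has given up 0.30 e of charge at the transition state, and partner B has taken up 0.30 e of charge at the transition state. The oxygen goes with O5 with a charge of -0.38 e at the reactant end of the path and O5 with a charge of -0.54 e at the transition state. The boron goes with B9 with a charge of -0.37 e at the reactant end of the path and B9 with a charge of -0.17 e at the transition state.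

What remains is how far the bonds have come. The bond order of H6-O5 at the transition state, 0.23, is smaller than that of H9-C1, 0.40. The bond order of H6-N6 at the transition state, 0.66, is larger than that of B9-H9, 0.52. The saddle point also has a C1-O5 bond order of 1.40 at the transition state and a B9-N6 bond order of 0.89. H9-C1 has covered 43% of the way to its product bond order, and B9-H9 has covered 47% of the way to its product bond order. H6-O5 has covered 25% of the way to its product bond order, and H6-N6 has covered 24% of the way to its product bond order. On average the four forming and breaking bonds stand at 35% of their change in bond order, with a synchronicity of 0.81 at the transition state. Along the path the bonds change in one stage. As for the character of the saddle point, the blind forecast that the transition state would be early holds: this is an early transition state.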